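`CC(C)(C)C1([S@@H+:2][SiH2-:9])CC1`

Student: I have a barrier for this step at one level of theory; how far does the number differ at other levels?

Tutor: Begin with the bonds: S2-H2 has to break and Si9-H2 has to form, as drawn in `CC(C)(C)C1([S@@H+:2][SiH2-:9])CC1>>CC(C)(C)C1([S:2][SiH3:9])CC1`. Read the left side with care. S2 carries H2 and a formal positive charge, and it is bonded to a carbon of the three-membered ring; that same ring carbon bears the tert-butyl group. Si9 is bonded to S2, holds two further hydrogens and carries a formal negative charge. On the right side, the former H2 stands on Si9, S2 and Si9 are still joined, and both formal charges are gone.

The step drawn here, read from left to right, is a shift of a hydrogen from sulfur to silicon in the Lewis adduct of a silylene with a single thiol molecule, the second half of the insertion into the S-H bond, computed in the gas phase.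

The saddle point and the minima on both sides were optimised at B3LYP-D3(BJ)/def2-SVP, and every other level here is a single point on those structures. Two questions are open. How high is the barrier at the level that produced the structures? What does each of the other levels give on those same structures?

One convention comes ahead of the numbers: unless the sentence names something else, read every energy as electronic energy at B3LYP-D3(BJ)/def2-SVP in the gas phase and every barrier as measured from the reactant at its lowest located minimum.

Start at the level of the structures, where the calculation gives a 17.5 kcal/mol barrier at B3LYP-D3(BJ)/def2-SVP in the gas phase, in electronic energy, above the reactant at its lowest located minimum. The step as a whole comes out with a reaction energy of -42.0 kcal/mol at B3LYP-D3(BJ)/def2-SVP in the gas phase, in electronic energy, between the reactant and the product, each at its lowest located minimum.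

Now keep the structures and take the next level, where the saddle point comes out with a 19.6 kcal/mol barrier at B3LYP/6-31G(d)//B3LYP-D3(BJ)/def2-SVP in the gas phase, in electronic energy, above the reactant at its lowest located minimum. The step as a whole carries a reaction energy of -43.4 kcal/mol at B3LYP/6-31G(d)//B3LYP-D3(BJ)/def2-SVP in the gas phase, in electronic energy, between the reactant and the product, each at its lowest located minimum. Set this beside the starting level: from B3LYP-D3(BJ)/def2-SVP to B3LYP/6-31G(d)//B3LYP-D3(BJ)/def2-SVP the barrier, counted from the reactant at its lowest located minimum, rises by 2.1 kcal/mol; both barriers are in electronic energy in the gas phase.

Once more as a single point on the same structures, the saddle point stands at a 21.8 kcal/mol barrier at ωB97M-V/def2-TZVP//B3LYP-D3(BJ)/def2-SVP in the gas phase, in electronic energy, above the reactant at its lowest located minimum. For the whole step this level yields a reaction energy of -43.4 kcal/mol at ωB97M-V/def2-TZVP//B3LYP-D3(BJ)/def2-SVP in the gas phase, in electronic energy, between the reactant and the product, each at its lowest located minimum. Beside the starting level, from B3LYP-D3(BJ)/def2-SVP to ωB97M-V/def2-TZVP//B3LYP-D3(BJ)/def2-SVP the barrier, counted from the reactant at its lowest located minimum, rises by 4.3 kcal/mol; both barriers are in electronic energy in the gas phase.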